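The bonds that have to be made and broken are named by the atom labels of the reaction `CC[S@:5](=O)C(F)F.C[C:4](=[O:2])[O:7][OH:8]>>CC[S@:5](=O)(C(F)F)=[O:8].C[C:4]([OH:2])=[O:7]`. As drawn, from left to right, this step is an oxidation of a sulfoxide to a sulfone by a peracid. The barrier is computed for the neutral sulfoxide and the neutral peracid in the gas phase, so it gives no rate, and this step alone does not show how a sulfoxide compares with its sulfide. In the sulfoxide `CC[S@:5](=O)C(F)F`, S5 carries an ethyl group, a difluoromethyl group and one oxygen, and its configuration is defined as drawn. In the peracid `C[C:4](=[O:2])[O:7][OH:8]`, C4 carries a methyl group, a double bond to O2 and a single bond to O7. O7 is joined to O8, and O8 carries H8. Two bonds form and two break, and all four touch O8 or H8. S5-O8 forms, giving sulfur the outer oxygen of the peroxide link, and O8-O7 breaks. O8-H8 breaks and H8-O2 forms, which places the hydrogen on the former carbonyl oxygen. C4-O2 drops to a single bond, and O7-C4 rises to a double bond. What is new on the right is the sulfone `CC[S:5](=O)(=[O:8])C(F)F`, whose S5 bears two oxygens, and the carboxylic acid `C[C:4](=[O:7])[OH:2]`, whose C4 bears a hydroxyl group. The geometries come from B3LYP-D3(BJ)/def2-SVP; the barriers, electronic energies in the gas phase, count from the separated molecules. From M06-2X/def2-TZVP to ωB97M-V/def2-TZVP this step's barrier goes from 24.5 kcal/mol to 21.0 kcal/mol: by -3.5 kcal/mol. In its class, 44 steps computed alike, the same change comes to -3.4 kcal/mol in the median and to between -3.8 kcal/mol and -3.1 kcal/mol in eight of ten: this step lies inside that span. What carries over to a next step computed alike is the barrier at M06-2X/def2-TZVP plus the class's median, with an allowance of 0.4 kcal/mol, as an estimate of the barrier at ωB97M-V/def2-TZVP: eight of ten or more of the counted steps lay inside. Two distances for this step: 3.5 kcal/mol between its barriers at M06-2X/def2-TZVP and at ωB97M-V/def2-TZVP as they stand, 0.1 kcal/mol once the median is added (21.1 kcal/mol): the latter is within the allowance. None of the 44 steps counted is this step.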